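Student: When someone quotes "the barrier" for this azide plus alkene addition, which number do they mean?

Tutor: Let us begin with the structures. The azide `N#CC[N:7]=[N+:8]=[N-:2]` carries a cyanomethyl group on N7, while N2 is the free end of the chain. The alkene `[CH2:5]=[CH:9]C1CCC1` has a cyclobutyl ring on C9, and C5 is a plain methylene end. N7-C5 forms and N2-C9 forms, and the reacting atoms make a ring of five atoms at the transition state. The product is `N#CCN1C[C@@H](C2CCC2)N=N1`.

From the structures alone, the forecaster reasoned that neither partner is strongly activated. It thought the cyano group, insulated by a methylene, would help only slightly. The forecaster judged that bending the linear azide would be the main cost, so it expected a sluggish addition. For the reaction energy, the forecaster argued that two pi bonds are traded for two sigma bonds. It thought the new heterocycle only moderately stable, so the release of energy should stay limited.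

Now a convention is needed: the level is ωB97M-V/def2-TZVP//B3LYP-D3(BJ)/def2-SVP in the gas phase and the energies are given in electronic energy, unless something else is named; a barrier is counted from the separated molecules. With that fixed, the calculation finds a barrier of 17.3 kcal/mol in electronic energy above the separated molecules at ωB97M-V/def2-TZVP//B3LYP-D3(BJ)/def2-SVP in the gas phase. On the height of the climb, the blind forecast of 23.5 kcal/mol for the barrier in electronic energy above the separated molecules at ωB97M-V/def2-TZVP//B3LYP-D3(BJ)/def2-SVP in the gas phase was 6.2 kcal/mol too high. The overall change is a reaction energy of -35.8 kcal/mol in electronic energy between the separate, relaxed molecules of the two sides at ωB97M-V/def2-TZVP//B3LYP-D3(BJ)/def2-SVP in the gas phase. The blind forecast of -26.0 kcal/mol for the reaction energy in electronic energy between the separate, relaxed molecules of the two sides at ωB97M-V/def2-TZVP//B3LYP-D3(BJ)/def2-SVP in the gas phase was 9.8 kcal/mol too high.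

Next, walk through the kinds of energy. With the vibrational ground level included, going from electronic energy to electronic energy with zero-point energy at B3LYP-D3(BJ)/def2-SVP in the gas phase raises the barrier, counted from the separated molecules, by 1.1 kcal/mol. The enthalpy of activation is the difference in heat content between the transition state and the starting point, thermal terms included. For this step, going from electronic energy to enthalpy at B3LYP-D3(BJ)/def2-SVP in the gas phase moves the barrier, counted from the separated molecules, by 0.6 kcal/mol, which counts as about the same. The free energy is another matter: going from electronic energy to free energy (harmonic, 1 atm) at B3LYP-D3(BJ)/def2-SVP in the gas phase raises the barrier, counted from the separated molecules, by 13.8 kcal/mol. Once the low modes are treated after Grimme and the standard state is set to one molar, the same saddle point stands at a barrier of 30.1 kcal/mol in free energy (low modes after Grimme, 1 M) above the separated molecules at ωB97M-V/def2-TZVP//B3LYP-D3(BJ)/def2-SVP in the gas phase.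

Finally, ask from where you count. The two partners can form a complex ahead of the saddle point, and from there the computed value is a barrier of 21.8 kcal/mol in electronic energy above the complex of the two partners at ωB97M-V/def2-TZVP//B3LYP-D3(BJ)/def2-SVP in the gas phase.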